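Drawn as `C[Si](C)(C)[C:11]1=[CH:13][CH2:9][CH2:8][CH:10]=[CH:12]1.Cl[C:5]#[CH:6]>>C[Si](C)(C)[c:11]1[cH:13][cH:9][cH:8][cH:10][cH:12]1.Cl[CH:5]=[CH2:6]`, the step has to form H9-C6 and H8-C5 and has to break H9-C9 and C8-H8.

The step drawn here, read from left to right, is a transfer of two hydrogens from a cyclohexadiene to an alkyne, drawn as one step.

Partner A is `C[Si](C)(C)[C:11]1=[CH:13][CH2:9][CH2:8][CH:10]=[CH:12]1`, which bears C9, H8, C8, H9, C10, C11, C12 and C13, and partner B is `[CH:6]#[C:5]Cl`, which bears C5 and C6. In partner A, C9 and C8 are neighbouring ring carbons, and each bears a hydrogen that has to leave. The trimethylsilyl group sits on C11, which is joined to C13, and C13 is joined to C9. In partner B the chlorine sits on C5, and C6 carries one hydrogen. C5 and C6 are joined by a triple bond on the left and a double bond on the right, and the six-membered ring on the right is a benzene ring.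

How long are the four bonds once the two partners have reached the saddle point? The ring holds an H9-C9 distance of 1.11 Å at the reactant end of the path and a C8-H8 distance of 1.10 Å. The saddle point shows H9-C6 at 1.57 Å and H8-C5 at 1.52 Å and H9-C9 at 1.23 Å and C8-H8 at 1.23 Å at the transition state, and it carries a single imaginary frequency of 1055i cm-1.

How far has each bond come by then? For this question, the bond orders are of Wiberg's kind, in the IAO basis and the charges are IAO charges, at B3LYP-D3(BJ)/def2-SVP. Along the path C8-H8 and H9-C9 change together, and along the path H8-C5 and H9-C6 change together. At the transition state, H9-C9 and H9-C6 are about equally far along. The four forming and breaking bonds have made 31% of their change in bond order on average at the transition state, and this is an early transition state.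

Does the path break into separate events? The path has a single stage, with a synchronicity of 0.98 at the transition state.

Which partner gives electrons to the other on the way up? Partner A has given up 0.15 e of charge at the transition state, and partner B has taken up 0.15 e of charge at the transition state.

How high is the climb? The setting, unless another is named: electronic energy, B3LYP-D3(BJ)/def2-TZVP//B3LYP-D3(BJ)/def2-SVP, the gas phase, with a barrier measured from the separated molecules. The calculation gives a barrier of 25.1 kcal/mol in electronic energy above the separated molecules at B3LYP-D3(BJ)/def2-TZVP//B3LYP-D3(BJ)/def2-SVP in the gas phase.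

What does it cost to bend each partner into shape, and what comes back from their contact? The 20.2 kcal/mol of electronic energy to distort partner A, the 15.2 kcal/mol of electronic energy to distort partner B and the electronic interaction energy of -13.7 kcal/mol between them add up to the barrier of 21.7 kcal/mol in electronic energy above the separated molecules at B3LYP-D3(BJ)/def2-SVP in the gas phase.

Where does the step end? It closes with a -60.1 kcal/mol reaction energy in electronic energy between the separate, relaxed molecules of the two sides at B3LYP-D3(BJ)/def2-TZVP//B3LYP-D3(BJ)/def2-SVP in the gas phase. With the geometries unchanged, a better level, ωB97M-V/def2-TZVP, gives this step a barrier of 32.6 kcal/mol.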